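The methyl member: `C[N-:8][N+:6]#[C:2]C(F)(F)F.C[C:4](C)=[CH2:9]>>C[N:8]1[N:6]=[C:2](C(F)(F)F)[CH2:9][C:4]1(C)C`. The acetyl member: `C[N-:8][N+:6]#[C:2]C(F)(F)F.CC(=O)[C:4](C)=[CH2:9]>>CC(=O)[C@:4]1(C)[N:8](C)[N:6]=[C:2](C(F)(F)F)[CH2:9]1`.

The two reactions drawn here belong to one class: read from left to right, each is a 1,3-dipolar cycloaddition of a nitrile imine to an alkene.

The nitrile imine is the same in both reactions: N8 carries a methyl group and a formal negative charge, N6 carries a formal positive charge, and N6 is triple-bonded to C2, which holds a trifluoromethyl group. The alkene is also built alike at its reacting end: C9 is a methylene carbon double-bonded to C4, and C4 holds one methyl group in both. The same two bonds form in both reactions, C2-C9 and N8-C4. No bond breaks as drawn. C9-C4 drops to a single bond, and C2-N6, drawn triple, drops to a double bond.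

The one change sits directly on C4, an atom that gains a bond. Its second substituent is a methyl group in the methyl member. In the acetyl member it is an acetyl group, joined to C4 through its carbonyl carbon.

Each product is a five-membered ring of N8, N6, C2, C9 and C4, with no formal charges left. C9 is a ring methylene between C2 and C4, and N6 is double-bonded to C2. C4 holds two methyl groups in the methyl member's product; in the acetyl member's it holds a methyl and an acetyl group and is a stereocentre, drawn with one configuration.

No lower barrier is named where the two lie within 1.0 kcal/mol; each structure is the one optimised at B3LYP-D3(BJ)/def2-SVP, whatever the level of its energy; the barriers are given in electronic energy, in the gas phase; the two barriers have the same kind of zero: the separated molecules. The methyl member comes to a barrier of 8.4 kcal/mol at M06-2X/def2-TZVP, the acetyl member to one of 3.5 kcal/mol; the acetyl member's is the lower by 4.9 kcal/mol. The barriers at ωB97M-V/def2-TZVP are 6.8 kcal/mol for the methyl member and 2.2 kcal/mol for the acetyl member: the two lie 4.6 kcal/mol apart, and the acetyl member has the lower barrier. The methyl member's barrier moves by -1.6 kcal/mol from M06-2X/def2-TZVP to ωB97M-V/def2-TZVP, the acetyl member's by -1.3 kcal/mol; the gap between the two, counted as the acetyl member's barrier less the methyl member's, changes from -4.9 kcal/mol to -4.6 kcal/mol, by 0.3 kcal/mol. Over 115 counted pairs, made of 134 reactions of this class, a gap moves by 0.2 kcal/mol in the median where a barrier moves by 1.4 kcal/mol (sizes alone), and by 0.4 kcal/mol or less in eight pairs of ten; the order that is called at M06-2X/def2-TZVP, in 83 pairs, stands at ωB97M-V/def2-TZVP in 81, is turned round in none and is too close to call in 2; this pair is one of those counted. If a further pair of this class is in question, what the gap is at M06-2X/def2-TZVP serves as the estimate at ωB97M-V/def2-TZVP, and eight of ten stay within 0.4 kcal/mol of that; a single barrier is another matter: its median move, 1.4 kcal/mol, is at least twice the gap's, 0.2 kcal/mol; none of these numbers says how accurate either level is. Worked on this pair: a move of 0.3 kcal/mol, within the allowance of 0.4 kcal/mol; the acetyl member has the lower barrier at M06-2X/def2-TZVP and at ωB97M-V/def2-TZVP alike: the order holds.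

How often such an estimate holds was counted on some computed cases of the class; for further cases it may hold less often.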